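The question is how high the barrier of `N#CC[C:9]#[CH:3].C[BH:4]C>>C[B:4](C)/[CH:3]=[CH:9]/CC#N` stands, how long the changing bonds are at the transition state, and where on the path that transition state lies. The forecaster could see the structures, the bonds that change, the level and the medium; it could see no number of the calculation. The step drawn here, read from left to right, is a hydroboration of an alkyne by a free monomeric borane, boron and hydrogen adding to one side over four centres. Partner A is `[CH:3]#[C:9]CC#N`, which bears C3 and C9, and partner B is `C[BH:4]C`, which bears B4 and H4.

C3 is the terminal carbon of the triple bond and carries one hydrogen. C9 is its internal neighbour, and it is joined to a methylene group that carries the cyano group. B4 carries two methyl groups and H4. As drawn, C3-B4 forms, C9-H4 forms and B4-H4 breaks, so boron ends on C3 and H4 ends on C9. C3 and C9 are joined by a double bond in the product.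

The forecaster pictured the step as starting from a weakly bound complex of the two partners. It reasoned that the climb from that complex would be largely the swing of the hydride across, since boron should already engage the triple bond there. The forecaster thought the cyano group would act only through the methylene group and would add a little to the climb. The forecaster judged the contact of boron with the triple bond to be the driving one, so C3-B4 should be well on at the transition state. It reasoned that the hydrogen would be slower to arrive, so C9-H4 should still be long there. The forecaster concluded that the transition state would be early, since the step should release much energy and the complex should already hold some bonding between boron and carbon.

Now the calculation, one item after the other. The path runs in one stage. For the energies, barriers are counted from the complex of the two partners; unless something else is named they are given in enthalpy, in the gas phase, at B3LYP-D3(BJ)/def2-SVP. Over the whole step, the two ends of the path differ by a reaction energy in enthalpy between the minima at the two ends of the path at B3LYP-D3(BJ)/def2-SVP in the gas phase that comes to -51.0 kcal/mol. The climb on the way comes out as a barrier of 5.7 kcal/mol in enthalpy above the complex of the two partners at B3LYP-D3(BJ)/def2-SVP in the gas phase. The blind forecast of 9.0 kcal/mol for the barrier in enthalpy above the complex of the two partners at B3LYP-D3(BJ)/def2-SVP in the gas phase lies 3.3 kcal/mol over the calculated value.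

Next, the price of reaching the saddle-point geometry: the electronic distortion energy of partner A at B3LYP-D3(BJ)/def2-SVP in the gas phase, 6.2 kcal/mol, is smaller than that of partner B, 19.0 kcal/mol. Set against these stands an electronic interaction energy of -23.6 kcal/mol between the two distorted partners at the transition state at B3LYP-D3(BJ)/def2-SVP in the gas phase. Among the frontier orbitals of the separate partners, the gap from the HOMO of partner A to the LUMO of partner B, 7.4 eV, is smaller than the gap from the HOMO of partner B to the LUMO of partner A, 8.4 eV.

The geometry of the saddle point is the next question. This structure has a single imaginary frequency of 310i cm-1. In that mode, C9-H4 makes up 82% of the stretching of the three forming and breaking bonds in the imaginary mode, and C3-B4 makes up 18% of the stretching of the three forming and breaking bonds in the imaginary mode. Turning to the new bond to boron, the optimised path ends with C3-B4 at 1.56 Å at the product end of the path and passes through C3-B4 at 1.79 Å at the transition state. The forecast of 1.92 Å for C3-B4 is 0.13 Å longer than the calculated value and counts as a hit. For the new bond to hydrogen, the path ends with C9-H4 at 1.10 Å at the product end of the path and passes through C9-H4 at 1.87 Å at the transition state. The forecast of 1.60 Å for C9-H4 is 0.27 Å shorter than the calculated value. The breaking bond goes from B4-H4 at 1.22 Å at the reactant end of the path to B4-H4 at 1.25 Å at the transition state.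

How far has each bond come? By bond order is meant the Wiberg bond order in the IAO basis, by charge the IAO charge. Bond by bond, C3-B4 has made 48% of its change in bond order at the transition state, C9-H4 has made 12% of its change in bond order and B4-H4 has made 20% of its change in bond order. The three forming and breaking bonds have made 27% of their change in bond order on average. The step has a synchronicity of 0.60 at the transition state. Now the place of the transition state on the path. The blind forecast that the transition state would be early holds: the transition state is early.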